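If all I have is the drawing of this molecule, how far can I get toward its barrier and its transition state?

A forecaster once had exactly that: the structures, the bonds that change, the level, the medium and what was asked, and no number of the calculation. Here is the same drawing: `C[C:5]1(C)[C:4](=O)[O:1][C@@H:8]1c1ccoc1>>C[C:5](C)=[CH:8]c1ccoc1.O=[C:4]=[O:1]`.

Read the left side slowly. The lactone ring has four members. C5 carries two methyl groups and is bonded to C4, the carbonyl carbon. C4 is bonded to O1, O1 to C8, and C8 is bonded back to C5. C8 also carries the furan ring and one hydrogen. On the right side stand an alkene and carbon dioxide. Two bonds break, C5-C4 and C8-O1. C5-C8 rises to a double bond, and O1-C4 rises to a double bond as well.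

The step drawn here, read from left to right, is a loss of carbon dioxide from a beta-lactone ([2+2] cycloreversion to an alkene).

What would someone make of those groups? The forecaster reasoned that the two ends of the ring were electronically different and that both bonds would be partly broken at the saddle point, though unequally. It expected the furyl group on C8 to stabilise a positive charge growing there. It expected O1 to accept negative charge as its bond to C8 stretched. From those two thoughts the forecaster concluded that C8-O1 would be the longer of the two at the saddle point. It guessed a definite length for each bond, with neither of them fully broken. The forecaster judged that the furyl group and the two methyl groups on C5 would ease the climb, and it guessed a barrier from that. The forecaster reasoned that the forming double bond and the strong release of energy would place the saddle point midway between the two ends, and it expected a central transition state.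

Let us take the calculated structures one item at a time, and keep each answer beside its question. What kind of route joins the two sides? The path has a single stage. The optimised structure at its top has a single imaginary frequency of 691i cm-1.

Energies come next, and what follows is electronic energy at PBE0-D3(BJ)/def2-SVP on geometries from B3LYP-D3(BJ)/def2-SVP in the gas phase wherever nothing else is named, with each barrier counted from the reactant at its lowest located minimum. For the overall change the calculation has a reaction energy of -4.8 kcal/mol in electronic energy between the separate, relaxed molecules of the two sides at PBE0-D3(BJ)/def2-SVP//B3LYP-D3(BJ)/def2-SVP in the gas phase. Turning to the climb itself, keeping the structures of the saddle point and of the minima on both sides as B3LYP-D3(BJ)/def2-SVP gave them, the barrier in electronic energy above the reactant at its lowest located minimum in the gas phase is 32.6 kcal/mol at B3LYP-D3(BJ)/def2-SVP, 32.6 kcal/mol at B3LYP/6-31G(d), 42.3 kcal/mol at M06-2X/6-31G(d), 39.4 kcal/mol at ωB97M-V/def2-TZVP and 38.2 kcal/mol at PBE0-D3(BJ)/def2-SVP. The blind forecast of 38.0 kcal/mol for the barrier in electronic energy above the reactant at its lowest located minimum at PBE0-D3(BJ)/def2-SVP//B3LYP-D3(BJ)/def2-SVP in the gas phase came out 0.2 kcal/mol too low, which counts as a hit.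

Now take the carbon-carbon bond of the ring. The computed path has C5-C4 at 1.53 Å at the reactant end of the path and C5-C4 at 1.72 Å at the transition state. The forecast of 1.95 Å for C5-C4 came out 0.23 Å too long.

Then take the carbon-oxygen bond of the ring. The optimised structures give C8-O1 at 1.47 Å at the reactant end of the path and C8-O1 at 2.24 Å at the transition state. The forecast of 2.15 Å for C8-O1 came out 0.09 Å too short, which counts as a hit.

Lengths are one way to follow the bonds, and there is a second. For the next numbers, bond orders are Wiberg bond orders in the IAO basis and charges are IAO charges, at B3LYP-D3(BJ)/def2-SVP. The two breaking bonds stand at a C5-C4 bond order of 0.62 at the transition state and a C8-O1 bond order of 0.16. The bonds C5-C8 and O1-C4 stand at a C5-C8 bond order of 1.17 and an O1-C4 bond order of 1.49.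

What does the motion across the top look like? C5-C4 makes up 69% of the stretching of the two breaking bonds in the imaginary mode, and C8-O1 makes up 31% of the stretching of the two breaking bonds in the imaginary mode.

How far has each bond come? C5-C4 has made 32% of its change in bond order at the transition state, and C8-O1 has made 82% of its change in bond order. The two breaking bonds have made 57% of their change in bond order on average, with a synchronicity of 0.56 at the transition state. The blind forecast that the transition state would be central holds: the saddle point is central.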